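A: The bonds, read from `C[C:6]1=[CH:9][C:8](C)(C)[S:1][CH:7]=[CH:2]1>>C/[C:6]([CH:9]=[C:8](C)C)=[CH:2]/[CH:7]=[S:1]`: S1-C8 breaks, and no new bond forms between atoms that start apart.

B: And the bonds that stay in place?

A: S1-C7 rises to a double bond, C8-C9 rises to a double bond, and C6-C2 rises to a double bond. C9-C6 drops to a single bond, and C2-C7 drops to a single bond.

B: Where do the substituents stand?

A: C8 carries two methyl groups and C6 carries one. C7 carries a hydrogen and ends as the thiocarbonyl carbon, bonded to S1.

B: What is the step, then?

A: As drawn, from left to right, this step is a six-electron ring opening of a 2H-thiopyran, in which the bond from sulfur to the saturated ring carbon breaks, to an open-chain thiocarbonyl compound with a cis middle double bond.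

B: Two things are open. How high is its saddle point? And when someone quotes the barrier, which number is meant, and how far apart do the candidates stand?

A: Fix the terms before any number: unless something else is named, an energy here is an electronic energy at ωB97M-V/def2-TZVP on geometries from B3LYP-D3(BJ)/def2-SVP in the gas phase, and a barrier is counted from the reactant at its lowest located minimum. The step then has a barrier in electronic energy above the reactant at its lowest located minimum at ωB97M-V/def2-TZVP//B3LYP-D3(BJ)/def2-SVP in the gas phase that comes to 30.6 kcal/mol.

B: That is the bare electronic energy. What does the zero-point energy make of it?

A: The same saddle point carries a barrier in electronic energy with zero-point energy above the reactant at its lowest located minimum at ωB97M-V/def2-TZVP//B3LYP-D3(BJ)/def2-SVP in the gas phase that comes to 29.1 kcal/mol.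

B: And as an enthalpy?

A: The calculation finds a barrier in enthalpy above the reactant at its lowest located minimum at ωB97M-V/def2-TZVP//B3LYP-D3(BJ)/def2-SVP in the gas phase that comes to 29.3 kcal/mol.

B: Now the free energy. What is that quantity, exactly?

A: The free energy of activation is the difference in Gibbs free energy between the saddle point and the reactant, the quantity that enters the rate constant in transition state theory. With harmonic vibrations, the step has a barrier in free energy (harmonic, 1 atm) above the reactant at its lowest located minimum at ωB97M-V/def2-TZVP//B3LYP-D3(BJ)/def2-SVP in the gas phase that comes to 28.5 kcal/mol.

B: Low modes can be handled differently. Where does the barrier stand then?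

A: Treated that way, the step shows a barrier in free energy (low modes after Grimme, 1 atm) above the reactant at its lowest located minimum at ωB97M-V/def2-TZVP//B3LYP-D3(BJ)/def2-SVP in the gas phase that comes to 28.7 kcal/mol.

B: And with the standard state moved from pressure to concentration?

A: The harmonic treatment then gives a barrier in free energy (harmonic, 1 M) above the reactant at its lowest located minimum at ωB97M-V/def2-TZVP//B3LYP-D3(BJ)/def2-SVP in the gas phase that comes to 28.5 kcal/mol. The treatment of the low modes gives a barrier in free energy (low modes after Grimme, 1 M) above the reactant at its lowest located minimum at ωB97M-V/def2-TZVP//B3LYP-D3(BJ)/def2-SVP in the gas phase that comes to 28.7 kcal/mol.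

B: Where does the step lead?

A: The step has a reaction energy of 22.9 kcal/mol in electronic energy between the minima at the two ends of the path at ωB97M-V/def2-TZVP//B3LYP-D3(BJ)/def2-SVP in the gas phase. The path also shows a reaction energy of 17.2 kcal/mol in electronic energy between the minima at the two ends of the path at B3LYP-D3(BJ)/def2-SVP in the gas phase.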